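What the forecaster could see: the structures, the bonds that change, the level, the medium and what was asked. What it could not see: any number from the calculation. The step as drawn: `O=C[C@]1(F)C[C@H:1]2[CH:5]=[CH:8][C@@H:2]1[C:3](=O)[O:9]2>>O=[C:3]=[O:9].O=C[C@]1(F)C[CH:1]=[CH:5][CH:8]=[CH:2]1`. The step drawn here, read from left to right, is a retro-Diels-Alder loss of carbon dioxide from the bicyclic adduct of a 2-pyrone and an alkene.

Reading the reactant first. It holds a six-membered carbon ring with a lactone bridge across it. In labels, C1 and C2 are linked by three routes: through C5 and C8, through O9 and C3, and through the methylene carbon and the carbon that bears fluorine and the aldehyde group. The methylene carbon is bonded to C1, and the carbon with fluorine and the aldehyde group is bonded to C2. C3 carries the carbonyl oxygen, and O9 ties C3 to C1. Two bonds break, C2-C3 and C1-O9, so C3 leaves with both its oxygens as carbon dioxide. In that molecule O9-C3 rises to a double bond. In the ring that stays, C8-C5 drops to a single bond, while C2-C8 and C5-C1 each rise to a double bond. The result is a cyclohexadiene that keeps fluorine and the aldehyde group on one carbon. Three questions remain for anyone without a computer: how high the barrier is, how long the two breaking bonds are at the transition state, and where the transition state lies along the path.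

The forecaster reasoned that the cost would lie in stretching two bonds before the new pi system forms. It thought the very stable linear carbon dioxide and the conjugated diene would drive the step. It guessed a figure for the barrier from that balance. The forecaster argued that the two breaking bonds would differ. It reasoned that the oxygen of the forming carbon dioxide could carry charge. It thought the neighbouring carbonyl would weaken C2-C3 too. It judged C2-C3 to be the stiffer bond, and it expected C1-O9 to stretch further. The forecaster concluded that both bonds would be partly broken and the new double bonds partly formed at the transition state. It expected the transition state to lie midway along the path.

Now the energy. The setting, unless another is named: electronic energy, ωB97M-V/def2-TZVP//B3LYP-D3(BJ)/def2-SVP, the gas phase, with a barrier measured from the reactant at its lowest located minimum. For the two sides of the step, the calculation gives a -4.1 kcal/mol reaction energy in electronic energy between the separate, relaxed molecules of the two sides at ωB97M-V/def2-TZVP//B3LYP-D3(BJ)/def2-SVP in the gas phase. The climb comes out as a barrier of 37.4 kcal/mol in electronic energy above the reactant at its lowest located minimum at ωB97M-V/def2-TZVP//B3LYP-D3(BJ)/def2-SVP in the gas phase. The blind forecast of 30.0 kcal/mol for the barrier in electronic energy above the reactant at its lowest located minimum at ωB97M-V/def2-TZVP//B3LYP-D3(BJ)/def2-SVP in the gas phase proved 7.4 kcal/mol too low.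

On to the geometry. For the carbon-carbon bond the path runs from a C2-C3 distance of 1.53 Å at the reactant end of the path to a C2-C3 distance of 1.80 Å at the transition state. The forecast of 2.15 Å for C2-C3 proved 0.35 Å too long. The optimised structures give the second breaking bond a C1-O9 distance of 1.45 Å at the reactant end of the path and a C1-O9 distance of 2.19 Å at the transition state. The forecast of 2.20 Å for C1-O9 proved 0.01 Å too long, which counts as a hit.

Now the bond orders. By bond order is meant the Wiberg bond order in the IAO basis, by charge the IAO charge, at B3LYP-D3(BJ)/def2-SVP. The ring that stays shows C2-C8 with a bond order of 1.25 at the transition state, C5-C1 with a bond order of 1.42 and C8-C5 with a bond order of 1.47. The departing unit has O9-C3 with a bond order of 1.52. The two breaking bonds show C2-C3 with a bond order of 0.59 and C1-O9 with a bond order of 0.27. How far along is each of them? C2-C3 stands at 37% of its change in bond order, and C1-O9 stands at 70% of its change in bond order. On average the two breaking bonds stand at 53% of their change in bond order. The blind forecast that the transition state would be central holds: this is a central transition state.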